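The bonds to make and break sit on the named atoms of `C[S@:4](=[O:8])[C@@:5](C)(c1ccc(F)cc1)[CH3:6]>>C[S:4][OH:8].C[C:5](c1ccc(F)cc1)=[CH2:6]`. As drawn, from left to right, this step is a sulfoxide syn elimination. H6-O8 has to form, H6-C6 has to break, and C5-S4 has to break. C6-C5 rises to a double bond. Count for my notes: one bond made, two bonds broken, one carbon-carbon bond gaining order, and one molecule on the left against two on the right.

The reactant is a sulfoxide. S4 bears a methyl group, C5, and O8 through a drawn double bond, and S4 carries a stereo mark as drawn. C5 bears S4, a para-fluorophenyl ring and two methyl groups, so it has no hydrogen of its own. The labels pick one of those two methyl groups as C6, with H6 as one of its three hydrogens. The fluorine stands on the ring carbon para to the one bonded to C5. No bond of that ring is on the list of changes, and the methyl group on S4 stays where it is.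

Now read along the drawn chain: O8 on S4, S4 on C5, C5 on C6, C6 on H6. O8 and H6 stand at the two ends of that chain, and H6-O8 is the bond that joins them.

The right side holds two molecules. In the first, the new bond is H6-O8: S4 now bears the methyl group and O8, drawn with a single bond, and O8 bears the former H6. In the second, the new bond is the double bond C6-C5: C5 now bears the ring, the remaining methyl group and C6, and C6 is a methylene end.

In this class one molecule passes through the saddle point; level, geometries and harmonic frequencies: B3LYP-D3(BJ)/def2-SVP; an ideal gas, 298.15 K, 1 atm; barriers count from the reactant at its lowest located minimum. Added here are the changes in zero-point energy and thermal enthalpy and the entropy term, which is minus the temperature times the change in entropy. In electronic energy 19.8 kcal/mol, in free energy 15.7 kcal/mol: this reaction's correction comes to -4.1 kcal/mol. The entropy term alone comes to -0.4 kcal/mol: a single molecule keeps its translation and nearly all its rotation on the way to the saddle point. 66 reactions of the class are counted: their median correction is -4.0 kcal/mol, and four of five run from -4.8 kcal/mol to -3.1 kcal/mol; here it lies inside that range. A margin of 0.9 kcal/mol around the electronic barrier less 4.0 kcal/mol took in at least four in five of these reactions: keep it for a further reaction. 19.8 kcal/mol less 4.0 kcal/mol leaves 15.8 kcal/mol; computed: 15.7 kcal/mol; the gap, 0.1 kcal/mol, lies inside the margin. B3LYP-D3(BJ)/def2-SVP puts this step's electronic barrier too low: on the same geometries ωB97M-V/def2-TZVP gives 34.3 kcal/mol.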